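The ring of atoms in which the bonds change exists at the saddle point of this step: `CC(C)(O)[CH:9]([OH:6])[C:3](O)=[O:4]>>CC(C)(O)[C:9](=[O:6])[CH:3](O)[OH:4]`. A class here gathers steps in which the same bonds change; in this step a carbon-hydrogen bond forms, a hydrogen-oxygen bond forms, a carbon-hydrogen bond breaks, a hydrogen-oxygen bond breaks, a carbon-oxygen single bond becomes a double bond and a carbon-oxygen double bond becomes a single bond; its fellow members are steps that start from one molecule, from two public data sets, recomputed here. Of a structure only the changing bonds, and which of them have an atom in common, decide on membership; 10 non-hydrogen atoms is the largest member's size.

The reactant is a carboxylic acid. Its carboxyl carbon, C3, bears the double-bonded oxygen O4 and a hydroxyl group, and it is joined to C9. C9 is an alcohol carbon: it bears H9, the hydroxyl oxygen O6 with its hydrogen H6, and a tertiary carbon that carries two methyl groups and a hydroxyl group of its own. At the saddle point the reacting atoms form a ring of six atoms, which runs from C3 through O4, H6, O6, C9 and H9 back to C3. H9 is bonded to C9 in the reactant and to C3 in the product: C9-H9 breaks and C3-H9 forms. H6 is bonded to O6 in the reactant and to O4 in the product: O6-H6 breaks and O4-H6 forms. C9-O6 rises to a double bond, and C3-O4 drops to a single bond. The product is a ketone at C9, and its neighbour C3 now bears the former H9 and two hydroxyl groups, the new one being O4 with the former H6.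

The two barriers are taken from the minimum at the reactant end of the path; one level serves throughout, B3LYP-D3(BJ)/def2-SVP, for geometries and harmonic frequencies too; free energies are for an ideal gas at 1 atm, 298.15 K; in this class one molecule passes through the saddle point. Zero-point energy, thermal enthalpy and entropy all change on the way up; the first two changes, and minus the temperature times the third, make the electronic barrier a free energy of activation. The electronic barrier of this step, 56.4 kcal/mol, becomes 52.6 kcal/mol in free energy: the correction amounts to -3.8 kcal/mol. -3.2 kcal/mol is the median correction over 76 of the class's steps, and -4.3 kcal/mol to -2.5 kcal/mol holds four in five of them; the step told here lies inside that range. An estimate for a further step of the class: its electronic barrier with 3.2 kcal/mol taken off, give or take 1.1 kcal/mol; at least four counted steps in five bear that out. Here: 56.4 kcal/mol less 3.2 kcal/mol leaves 53.2 kcal/mol, against 52.6 kcal/mol computed: 0.6 kcal/mol apart, inside the margin.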